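`[CH2:6]=[NH+:1][CH2-:4].COC(=O)O[CH:8]=[C:9](C)C`

Both reactions start from the same azomethine ylide, `[CH2:6]=[NH+:1][CH2-:4]`, in which the methylene carbons C6 and C4 stand on either side of N1. Each alkene carries two methyl groups on C9, while C8 bears one hydrogen and the group that varies. That group is methoxycarbonyloxy in `COC(=O)O[CH:8]=[C:9](C)C`, joined to C8 through an oxygen, and ethoxycarbonyl in `CCOC(=O)[CH:8]=[C:9](C)C`, joined to C8 through its carbonyl carbon. For the methoxycarbonyloxy member the reaction is drawn as `[CH2:6]=[NH+:1][CH2-:4].COC(=O)O[CH:8]=[C:9](C)C>>COC(=O)O[C@@H:8]1[CH2:6][NH:1][CH2:4][C:9]1(C)C`, and the ethoxycarbonyl member is drawn in the same way. Two bonds form, C6-C8 and C4-C9, while C8-C9 and N1-C6 drop to single bonds, and a five-membered ring closes through N1. The change therefore sits directly on an atom that gains a bond.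

From the structures one would expect this ylide to react most easily with an alkene whose empty orbital is lowered by an electron-withdrawing group. The forecaster reasoned that the ester attached at C8 would pull electron density out of the double bond. The oxygen of the carbonate should donate its lone pair into the double bond, and its carbonyl should be insulated from the alkene. The forecaster expected the ethoxycarbonyl member to have the lower barrier, and it expected a clear gap between the two.

Unless something else is named, barriers are counted from the separated molecules and given in electronic energy, in the gas phase, at ωB97M-V/def2-TZVP//B3LYP-D3(BJ)/def2-SVP. The members are compared by their endo transition states, and the exo ones are left out. On the order of the two members, the blind forecast that the ethoxycarbonyl member would have the lower barrier holds: the barrier in electronic energy above the separated molecules at ωB97M-V/def2-TZVP//B3LYP-D3(BJ)/def2-SVP in the gas phase for the ethoxycarbonyl member, -4.4 kcal/mol, is lower than that for the methoxycarbonyloxy member, 4.1 kcal/mol. As for the size of the gap, the blind forecast of 4.0 kcal/mol for the gap by which the ethoxycarbonyl member would lie below the other, both barriers taken in electronic energy above the separated molecules at ωB97M-V/def2-TZVP//B3LYP-D3(BJ)/def2-SVP in the gas phase, came out 4.5 kcal/mol too small. Set side by side in the calculation, the barrier in electronic energy above the separated molecules at ωB97M-V/def2-TZVP//B3LYP-D3(BJ)/def2-SVP in the gas phase of the methoxycarbonyloxy member lies 8.5 kcal/mol above that of the ethoxycarbonyl member.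

Now the transition state of each member, bond by bond. The varied group stands on C8, and C6-C8 is the new bond at that atom. Charges are IAO charges and bond orders are Wiberg bond orders in the IAO basis, at B3LYP-D3(BJ)/def2-SVP. At this bond, C6-C8 at the transition state of the ethoxycarbonyl member, 2.70 Å, is longer than that bond at the transition state of the methoxycarbonyloxy member, 2.48 Å. The other new bond, C4-C9, closes at the carbon with the two methyl groups. Here C4-C9 at the transition state of the methoxycarbonyloxy member, 2.51 Å, is longer than that bond at the transition state of the ethoxycarbonyl member, 2.44 Å.

Within each member, the two new bonds can be set beside each other. For the ethoxycarbonyl member, C6-C8 at the transition state of the ethoxycarbonyl member, 2.70 Å, is longer than C4-C9, 2.44 Å. For the methoxycarbonyloxy member, C6-C8 at the transition state of the methoxycarbonyloxy member, 2.48 Å, and C4-C9, 2.51 Å, are about the same, and C6-C8 and C4-C9 are about equally far along at the transition state of the methoxycarbonyloxy member. The transition state is early in both members.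

The two carbons of the alkene come next. The charge on C8 at the transition state of the methoxycarbonyloxy member, -0.02 e, is more positive than that at the transition state of the ethoxycarbonyl member, -0.25 e, and the charge on C9 at the transition state of the methoxycarbonyloxy member, -0.02 e, is more negative than that at the transition state of the ethoxycarbonyl member, 0.06 e. On the ylide side, the two members are about the same in the charge on C6 and the charge on C4, all at the transition state. At the product end of the step, the reaction energy in electronic energy between the separate, relaxed molecules of the two sides at ωB97M-V/def2-TZVP//B3LYP-D3(BJ)/def2-SVP in the gas phase for the methoxycarbonyloxy member, -73.1 kcal/mol, is lower than that for the ethoxycarbonyl member, -70.6 kcal/mol.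

Does the barrier go along with the C4-C9 distance at the transition state?

In this pair the lower barrier in electronic energy above the separated molecules at ωB97M-V/def2-TZVP//B3LYP-D3(BJ)/def2-SVP in the gas phase goes with the shorter C4-C9 distance at the transition state.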